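`[H]/N=[C:3](\N)[CH2:5][CH:2](C)[NH2:9]`

C3-N9 has to form, C5-C3 has to break and C2-N9 has to break, as drawn in `[H]/N=[C:3](\N)[CH2:5][CH:2](C)[NH2:9]>>C[CH:2]=[CH2:5].N=[C:3](N)[NH2:9]`. The class of this step gathers steps that start from one molecule, drawn from two public data sets and recomputed alike, in each of which, as here, a carbon-nitrogen bond forms, a carbon-carbon bond breaks, a carbon-nitrogen bond breaks and a carbon-carbon single bond becomes a double bond. The class takes in which changing bonds share an atom and leaves out all else in a structure; in size the members go up to 10 non-hydrogen atoms.

The starting material is a neutral, open-chain amidine with a primary amine further along the chain. C3 is the amidine carbon: it has a double bond to an imine nitrogen, a single bond to an amino nitrogen, and its third bond runs to C5, a plain methylene. C5 is bonded to C2, a carbon bearing one hydrogen, a methyl group and the amino nitrogen N9. To reach the products, N9 has to leave C2 and end up on the amidine carbon. Losing the link between the methylene and the amidine carbon splits the carbon chain and gives two molecules from one. At the saddle point the reacting atoms C3, C5, C2 and N9 form a ring of four atoms. C2-C5 rises to a double bond, which gives propene, with the methyl group on C2 and two hydrogens on C5. The other product is guanidine: C3 now bears three nitrogens, N9 among them.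

Barriers from the minimum at the reactant end of the path, in electronic energy, in the gas phase, on geometries optimised at B3LYP-D3(BJ)/def2-SVP. -0.6 kcal/mol: by so much this step's barrier moves from M06-2X/def2-TZVP, 77.7 kcal/mol, to ωB97M-V/def2-TZVP, 77.1 kcal/mol. Over 419 steps of the class, computed alike, that change has a median of +0.1 kcal/mol; its middle eight tenths run from -1.2 kcal/mol to +1.2 kcal/mol: this step lies inside that span. A small median move, +0.1 kcal/mol: the allowance is what to mind; what carries over to a next step computed alike is the barrier at M06-2X/def2-TZVP plus the class's median, with an allowance of 1.3 kcal/mol, as an estimate of the barrier at ωB97M-V/def2-TZVP: the sum lay that near in eight of ten or more of the steps counted. If nothing is added, this step's barrier at M06-2X/def2-TZVP is 0.6 kcal/mol off the one at ωB97M-V/def2-TZVP; once the median is added the distance is 0.7 kcal/mol (the sum: 77.8 kcal/mol): within the allowance; on this step the median added makes the miss larger, not smaller. The 419 steps counted include this step.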